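How high is the barrier of the step `[H]/N=[CH:8]\[CH:3]=O.C[CH:6](C)O>>C[C:6](C)(O)[CH:3]=O.N=[CH2:8]`, and how does its saddle point look?

The forecaster thought of this step as an exchange between two sigma bonds. Partner A is `C[CH:6](C)O`, which bears H6 and C6, and partner B is `[H]/N=[CH:8]\[CH:3]=O`, which bears C3 and C8. On the left, C6 carries a hydroxyl group, two methyl groups and H6, while C3 is the aldehyde carbon, joined to C8, the imine carbon. On the right, C6 bears the formyl group, and C8 has taken up H6 in a small imine. C6-H6 and C3-C8 break; C6-C3 and H6-C8 form. The reacting atoms C6, H6, C8 and C3 make up a ring of four atoms, and the nitrogen and the oxygen stand outside it.

The forecaster reasoned that a four-center shuffle between saturated centers should be strongly disfavored by its orbitals, mistakenly treating the unsaturated carbons C3 and C8 as saturated. It thought that no metal or lone-pair bridge would be there to soften the crossing. The forecaster expected the imine nitrogen and the aldehyde oxygen to help only modestly by polarizing the moving hydrogen. The forecaster judged that building a quaternary carbon would add to the cost. The forecaster concluded that a figure for the barrier could be drawn from these costs.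

For the look of the saddle point, the forecaster reasoned that the overall exchange should be close to thermoneutral. It expected the ring to look symmetric. The forecaster concluded that the transition state should sit centrally. The forecaster pictured the hydrogen roughly midway between C6 and C8. It expected C6-C3 to stay long, since bonds between heavy atoms should form late.

The answer now goes through the distances, the energy and the flow of charge, in that order. The optimised structure has an H6-C8 distance of 1.55 Å at the transition state. The forecast of 1.40 Å for H6-C8 was 0.15 Å too short. Next comes an H6-C8 distance of 1.11 Å at the product end of the path.

The carbon-carbon contact between the two partners is the second distance to inspect. The same structure has a C6-C3 distance of 1.99 Å at the transition state. The forecast of 2.20 Å for C6-C3 was 0.21 Å too long. Next comes a C6-C3 distance of 1.53 Å at the product end of the path.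

The two bonds that break remain. For C6-H6 the path starts with a C6-H6 distance of 1.11 Å at the reactant end of the path and reaches a C6-H6 distance of 1.57 Å at the transition state. For C3-C8 it starts with a C3-C8 distance of 1.51 Å at the reactant end of the path and reaches a C3-C8 distance of 1.90 Å at the transition state.

The energy of this structure is the next question. Barriers are counted from the separated molecules; unless something else is named they are given in electronic energy, in the gas phase, at ωB97M-V/def2-TZVP//B3LYP-D3(BJ)/def2-SVP. The overall exchange has a reaction energy in electronic energy between the separate, relaxed molecules of the two sides at ωB97M-V/def2-TZVP//B3LYP-D3(BJ)/def2-SVP in the gas phase that comes to -3.0 kcal/mol. With the saddle point and the minima on both sides kept as optimised at B3LYP-D3(BJ)/def2-SVP, the barrier in electronic energy above the separated molecules in the gas phase comes to 69.1 kcal/mol at B3LYP-D3(BJ)/def2-SVP, 72.6 kcal/mol at M06-2X/def2-TZVP and 74.0 kcal/mol at ωB97M-V/def2-TZVP. The blind forecast of 60.0 kcal/mol for the barrier in electronic energy above the separated molecules at ωB97M-V/def2-TZVP//B3LYP-D3(BJ)/def2-SVP in the gas phase was 14.0 kcal/mol too low.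

Which partner gives electrons to which? The gap from the HOMO of partner A to the LUMO of partner B at B3LYP-D3(BJ)/def2-SVP, 4.5 eV, is smaller than the gap from the HOMO of partner B to the LUMO of partner A at B3LYP-D3(BJ)/def2-SVP, 8.7 eV. The charges are IAO charges and the bond orders are of Wiberg's kind, in the IAO basis, at B3LYP-D3(BJ)/def2-SVP. In the calculation, partner A has given up 0.36 e of charge at the transition state, and partner B has taken up 0.36 e of charge at the transition state.

What remains is the state of the four changing bonds. The bond order of C6-C3 at the transition state, 0.41, is larger than that of H6-C8, 0.19, and the bond order of C6-H6 at the transition state, 0.17, is smaller than that of C3-C8, 0.45. How far has each bond come? H6-C8 has made 20% of its change in bond order at the transition state, and C6-C3 has made 44% of its change in bond order. C6-H6 has made 82% of its change in bond order, and C3-C8 has made 55% of its change in bond order. The path runs in one stage, and on average the four forming and breaking bonds stand at 50% of their change in bond order at the transition state. The blind forecast that the transition state would be central holds: the transition state is central.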